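Let us begin at the board with what the forecaster could see: the drawn structures, the bonds that change and the question asked. It could see no number from the calculation. We write the step as `[O:4]=[CH:11]c1c(cccc1OCc1c(C(OC)=O)cccn1)O.C1[C@H]([N:6](CC1)[C:7]1CCOC[CH:8]=1)[C:5]([OH:9])=O>>[C:5]([O-:9])([C@@H]1CCC/[N+:6]1=[C:7]1\CCOC[C@@H:8]1[C@H:11](c1c(cccc1OCc1c(cccn1)C(OC)=O)O)[OH:4])=O`. The step is an addition of a proline enamine to an aldehyde.

Let us read the drawing together. In the substrate, C11 is the aldehyde carbon and carries O4. In the pyranone proline enamine, C8 is double-bonded to C7, C7 carries N6, and H9 sits on O9 of the acid group. Three bonds are on our list: C11-C8 forms, O4-H9 forms and H9-O9 breaks. In the product drawing, N6 carries a positive formal charge and O9 a negative one.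

Now the forecaster's reasoning. The forecaster pictured C8 adding to C11 in one cyclic event with the acid delivering H9 to O4. It reasoned that the proton should move substantially at the transition state to neutralise the negative charge growing on O4. The forecaster judged that the reactants should be well bound through the contact of the acid with O4 and that this contact should persist at the transition state. To the forecaster the main cost would be the lost conjugation of enamine and aldehyde and the making of a close iminium carboxylate ion pair. The forecaster argued that a product with separated charges would be unfavourable; it inferred a saddle point fairly late along C11-C8. The forecaster expected H9-O9 to be clearly stretched, with the proton nearly shared and leaning towards O4. The forecaster concluded with one figure for the barrier and one length for each of these two bonds.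

We turn to the calculation. The energies and structures rest on the neural network potential OrbMol v2. For all that comes next, values are gas-phase electronic energy, counted from the complex of the two partners, unless noted.

How high is the step? The computation shows a barrier of 17.5 kcal/mol. The blind forecast of 13.0 kcal/mol for the barrier proved 4.5 kcal/mol too low. Next to that barrier we put a 4.3 kcal/mol reaction energy from one end of the path to the other. One initial conformer stands behind the barrier.

What about the new carbon-carbon contact? The optimised transition state has C11-C8 at 2.17 Å at the transition state. The forecast of 1.90 Å for C11-C8 lay 0.27 Å too short. Beside it on the board stands a C11-C8 distance of 1.59 Å at the path's end.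

How far have the bonds around it changed? Wiberg bond orders are those of GFN2-xTB. At the transition state we read C11-C8 with a bond order of 0.34 at the saddle. Around the enamine atoms the same structure shows C7-C8 with a bond order of 1.37 and N6-C7 with a bond order of 1.37. The two oxygens give C11-O4 with a bond order of 1.35 and O9-C5 with a bond order of 1.35. For the proton we write O4-H9 with a bond order of 0.53 and H9-O9 with a bond order of 0.30.

Last come the distances around H9. On the O4 side we have O4-H9 at 1.12 Å in the transition structure and an O4-H9 distance of 0.99 Å at the product end. On the O9 side the reactant structure has an H9-O9 length of 0.99 Å at the reactant end of the path. H9-O9 at the transition state, 1.30 Å, is longer than O4-H9, 1.12 Å. The blind forecast of 1.20 Å for H9-O9 at the transition state lay 0.10 Å too short. The potential aims to copy ωB97M-V/def2-TZVPD. The energy of the saddle point was lowered by three tenths of a kcal/mol, a correction fitted to DFT on related steps.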